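What could the forecaster see, and what not? It had the drawn structures, the bonds that change, the level and the medium, and it had no number of the calculation. The step as drawn runs `CO[B:8](OC)[C@H:5]1[CH:1]=[CH:7][C:2](OC)=[CH:3]1>>CO[B:8](OC)[C@@H:1]1[CH:5]=[CH:3][C:2](OC)=[CH:7]1`. On the left, B8 carries two methoxy groups and sits on C5 of a five-membered ring, in which C1-C7 and C2-C3 are double bonds. A third methoxy group stands on C2. On the right, B8 sits on C1, and the double bonds lie at C5-C3 and C7-C2. So B8-C1 forms and B8-C5 breaks in the same step. C5-C3 rises to a double bond, as does C7-C2, and C1-C7 drops to a single bond, as does C2-C3.

As drawn, from left to right, this step is a [1,5]-sigmatropic shift of a boryl group around a cyclopentadiene ring. The two sides of this step are mirror images of one molecule, which a drawing without stereo marks does not show: the step is degenerate.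

What must be known beyond the drawing? Three things: how high the barrier stands, how long the two boron-carbon contacts are at the transition state, and where that transition state lies on the path. None of these can be read off a structure, so each began as an estimate. The forecaster pictured the empty p orbital on boron overlapping C5 and C1 at once. It reasoned that the two methoxy groups on boron would donate lone-pair density into that orbital and blunt its Lewis acidity. It expected that donation to raise the barrier. The forecaster reasoned that two ends of equal energy should fix a central transition state with equal B8-C5 and B8-C1 distances. The forecaster judged that each partial bond should be stretched well past a normal carbon-boron single bond.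

Now the questions can be taken one at a time, starting with the energy. To fix the terms, unless something else is named, barriers are counted from the reactant at its lowest located minimum and given in electronic energy, in the gas phase, at ωB97X-D/def2-TZVP//B3LYP-D3(BJ)/def2-SVP. What separates the two sides in energy? The calculation has a reaction energy that comes to 0.0 kcal/mol in electronic energy between the reactant and the product, each at its lowest located minimum at ωB97X-D/def2-TZVP//B3LYP-D3(BJ)/def2-SVP in the gas phase. And what does the passage between them cost? The computed answer is a barrier that comes to 19.2 kcal/mol in electronic energy above the reactant at its lowest located minimum at ωB97X-D/def2-TZVP//B3LYP-D3(BJ)/def2-SVP in the gas phase. The blind forecast of 22.0 kcal/mol for the barrier in electronic energy above the reactant at its lowest located minimum at ωB97X-D/def2-TZVP//B3LYP-D3(BJ)/def2-SVP in the gas phase turned out 2.8 kcal/mol too high.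

Next come the distances, and they need a reference. The carbon-boron bond at the two ends of the step appears as B8-C5 at 1.60 Å at the reactant end of the path and as B8-C1 at 1.60 Å at the product end of the path. What of the forming contact on the way over? The saddle structure has B8-C1 at 1.80 Å at the transition state. The forecast of 2.15 Å for B8-C1 turned out 0.35 Å too long. The contact being given up stands as B8-C5 at 1.82 Å. The forecast of 2.15 Å for B8-C5 turned out 0.33 Å too long. Set side by side, B8-C1 at the transition state, 1.80 Å, and B8-C5, 1.82 Å, are about the same.

Distances give the separation of atoms, and the amount of bonding needs its own measure. For that, charges are IAO charges and bond orders are Wiberg bond orders in the IAO basis, at B3LYP-D3(BJ)/def2-SVP. What is left of the bonds to boron? The optimised structure carries B8-C1 with a bond order of 0.50 at the transition state and B8-C5 with a bond order of 0.48. And the ring? One pair of its bonds appears as C5-C3 with a bond order of 1.30 and C1-C7 with a bond order of 1.30. The other pair appears as C7-C2 with a bond order of 1.38 and C2-C3 with a bond order of 1.38.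

Does charge shift on the way? Boron has 0.50 e on B8 at the reactant end of the path and 0.50 e on B8 at the transition state. The carbon it leaves has -0.26 e on C5 at the reactant end of the path and -0.20 e on C5 at the transition state. The carbon it reaches has -0.14 e on C1 at the reactant end of the path and -0.20 e on C1 at the transition state.

What does the route between the ends look like? The path runs in one stage. How far has each bond to boron come? B8-C1 has covered 55% of the way to its product bond order at the transition state, and B8-C5 has covered 49% of the way to its product bond order. On average the two forming and breaking bonds stand at 52% of their change in bond order, and the calculation adds a synchronicity of 0.94 at the transition state. Where, then, does the transition state lie? The blind forecast that the transition state would be central holds: the transition state is central.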